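`C[C:5](C)=[C:2]=O.COC[C:7]#[CH:1]`

Two methyl groups sit on C5 of the ketene `C[C:5](C)=[C:2]=O`, and C5 is doubly bonded to the carbonyl carbon C2. In the alkyne `[CH:1]#[C:7]COC`, C1 carries a hydrogen and C7 carries a methoxymethyl group, with the ether oxygen one carbon away from C7. Written out with labels, the step is `C[C:5](C)=[C:2]=O.COC[C:7]#[CH:1]>>COC[C:7]1=[CH:1][C:2](=O)[C:5]1(C)C`.

As drawn, from left to right, this step is a [2+2] cycloaddition of a ketene with an alkyne to a cyclobutenone.

As drawn, C5-C7 and C2-C1 are new bonds, C5-C2 drops to a single bond, and the triple bond C1-C7 is drawn double in the product `COCC1=CC(=O)C1(C)C`. That product holds a four-membered ring with both methyl groups on one carbon.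

From these structures alone, a forecaster could reason about the height of the barrier. The forecaster judged that the orthogonal pi systems of the ketene would open an allowed path. The forecaster thought that an alkyne would be a poorer partner than an electron-rich alkene. The forecaster reasoned that the remote ether oxygen would give little activation. The two methyl groups on C5 were expected to add a cost as the ring closed onto C7. For the overall energy, two new sigma bonds should outweigh the two pi bonds given up and the cost of the ring. The forecaster also reasoned that a ketene would start high in energy.

The level is ωB97M-V/def2-TZVP//B3LYP-D3(BJ)/def2-SVP in the gas phase and the energies are given in electronic energy, unless something else is named; a barrier is counted from the separated molecules. The climb to the saddle point is a barrier in electronic energy above the separated molecules at ωB97M-V/def2-TZVP//B3LYP-D3(BJ)/def2-SVP in the gas phase that comes to 25.5 kcal/mol. The blind forecast of 25.0 kcal/mol for the barrier in electronic energy above the separated molecules at ωB97M-V/def2-TZVP//B3LYP-D3(BJ)/def2-SVP in the gas phase was 0.5 kcal/mol too low, which counts as a hit.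

The same geometries can be carried through other levels. Side by side, the barrier in electronic energy above the separated molecules in the gas phase, always with the saddle point and the minima on both sides as optimised at B3LYP-D3(BJ)/def2-SVP, comes to 17.8 kcal/mol at B3LYP-D3(BJ)/def2-SVP, 25.8 kcal/mol at M06-2X/def2-TZVP, 15.2 kcal/mol at PBE0-D3(BJ)/def2-SVP, 17.5 kcal/mol at PBE0-D3(BJ)/def2-TZVP and 25.5 kcal/mol at ωB97M-V/def2-TZVP. Three comparisons start from the level that supplied the geometries. In the first, going from B3LYP-D3(BJ)/def2-SVP to M06-2X/def2-TZVP//B3LYP-D3(BJ)/def2-SVP, in electronic energy in the gas phase, raises the barrier, counted from the separated molecules, by 8.0 kcal/mol. In the second, going from B3LYP-D3(BJ)/def2-SVP to PBE0-D3(BJ)/def2-SVP//B3LYP-D3(BJ)/def2-SVP, in electronic energy in the gas phase, lowers the barrier, counted from the separated molecules, by 2.6 kcal/mol. In the third, going from B3LYP-D3(BJ)/def2-SVP to PBE0-D3(BJ)/def2-TZVP//B3LYP-D3(BJ)/def2-SVP, in electronic energy in the gas phase, moves the barrier, counted from the separated molecules, by 0.3 kcal/mol, which counts as about the same.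

Continuum solvent comes last, with two solvents and two models for each. For the first solvent, going from the gas phase to a conductor-like polarizable continuum model of acetonitrile at B3LYP-D3(BJ)/def2-SVP, in electronic energy, lowers the barrier, counted from the separated molecules, by 1.8 kcal/mol. With its second model, going from the gas phase to the SMD (solvation model based on density) continuum model of acetonitrile at B3LYP-D3(BJ)/def2-SVP, in electronic energy, lowers the barrier, counted from the separated molecules, by 2.3 kcal/mol. For the other solvent, going from the gas phase to a conductor-like polarizable continuum model of toluene at B3LYP-D3(BJ)/def2-SVP, in electronic energy, moves the barrier, counted from the separated molecules, by 0.8 kcal/mol, which counts as about the same. With its second model, going from the gas phase to the SMD (solvation model based on density) continuum model of toluene at B3LYP-D3(BJ)/def2-SVP, in electronic energy, lowers the barrier, counted from the separated molecules, by 1.2 kcal/mol.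

The path ends with a -41.8 kcal/mol reaction energy in electronic energy between the minima at the two ends of the path at ωB97M-V/def2-TZVP//B3LYP-D3(BJ)/def2-SVP in the gas phase. The same two minima give a -42.6 kcal/mol reaction energy in electronic energy between the minima at the two ends of the path at B3LYP-D3(BJ)/def2-SVP in the gas phase. The relaxed molecules give a -45.4 kcal/mol reaction energy in electronic energy between the separate, relaxed molecules of the two sides at ωB97M-V/def2-TZVP//B3LYP-D3(BJ)/def2-SVP in the gas phase. The blind forecast of -36.0 kcal/mol for the reaction energy in electronic energy between the separate, relaxed molecules of the two sides at ωB97M-V/def2-TZVP//B3LYP-D3(BJ)/def2-SVP in the gas phase was 9.4 kcal/mol too high.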